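What sits on the reacting atoms of `C[C:3](C)=[N+:4](c1ccccc1Cl)[BH3-:8]>>C[CH:3](C)[N:4](c1ccccc1Cl)[BH2:8]`? C3 bears two methyl groups and is joined to N4 by a double bond. N4 bears a phenyl ring with a chlorine atom on the ring carbon next to the one bonded to nitrogen, and it is also bonded to B8. B8 bears H8 and two further hydrogens.

The step drawn here, read from left to right, is a hydride shift from boron to carbon in the Lewis adduct of a borane and an imine. The step starts from the Lewis adduct of the borane and the imine, and the B-N bond stays; the saddle point and the path are computed here for that adduct alone, in the gas phase.

Where do the formal charges stand in the adduct? N4 carries the positive charge and B8 the negative one.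

Which bonds change? H8 leaves B8 and passes to C3: B8-H8 breaks and H8-C3 forms. C3-N4 drops to a single bond.

What does the product look like as drawn? Its structure carries no formal charges. C3 bears the former H8, the two methyl groups and N4, which gives an isopropyl group on nitrogen. B8 bears two hydrogens and N4.

The structures are the gas-phase ones throughout, and a solvent model is laid on them in single-point calculations; all barriers rest on electronic energies from B3LYP-D3(BJ)/def2-SVP; every barrier is taken from the reactant at its lowest located minimum. This step's barrier is 25.1 kcal/mol in the gas phase and 28.9 kcal/mol in a conductor-like polarizable continuum model of acetonitrile: a change of +3.8 kcal/mol. With 108 steps of this class counted, the same change of medium shifts the barrier by +2.7 kcal/mol in the median, and by +1.9 kcal/mol to +3.3 kcal/mol in eight of ten; this step is one of the counted; it lies above that span. Should a further step of the class come up, add 2.7 kcal/mol to its barrier in the gas phase to estimate the one in the conductor-like model of acetonitrile; the margin on that is 0.8 kcal/mol, the span's greatest distance from the median; the margin takes up the spread of the shift: how near a continuum model comes to a real solvent is another matter. Worked through for this step, 25.1 kcal/mol plus 2.7 kcal/mol equals 27.8 kcal/mol, and the calculation in the conductor-like model of acetonitrile has 28.9 kcal/mol, so that 1.1 kcal/mol lies between the two, outside the margin; the barrier in the gas phase, left as it is, lies 3.8 kcal/mol from the value computed in the conductor-like model of acetonitrile.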